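`C/[CH:2]=[CH:10]\OC(F)(F)F.N#Cc1cccc([C:6](=[O:5])[O:9][OH:4])c1`

A methyl group sits on C2 and a trifluoromethoxy group on C10, the two carbons of a double bond, and in the second molecule a peroxy acid group stands meta to a cyano group on a benzene ring: `C/[CH:2]=[CH:10]\OC(F)(F)F.N#Cc1cccc([C:6](=[O:5])[O:9][OH:4])c1>>C[C@@H:2]1[C@H:10](OC(F)(F)F)[O:4]1.N#Cc1cccc([C:6]([OH:5])=[O:9])c1`.

The step drawn here, read from left to right, is an epoxidation of an alkene by a peracid (the Prilezhaev reaction).

The alkene `C/[CH:2]=[CH:10]\OC(F)(F)F` has its methyl group and its trifluoromethoxy group cis across C2-C10. The peracid `N#Cc1cccc([C:6](=[O:5])[O:9][OH:4])c1`, meta-cyanoperbenzoic acid, ends in a peroxide chain: C6 carries the carbonyl oxygen O5 and the single-bonded O9, O9 is joined to O4, and O4 bears H4. On the product side, O4 stands between C2 and C10. The new bonds C2-O4 and C10-O4 close a three-membered ring of two carbons and one oxygen, the epoxide `C[C@H:2]1[O:4][C@H:10]1OC(F)(F)F`, and C2-C10 drops to a single bond. C10 now carries two oxygens, O4 and the oxygen of the trifluoromethoxy group, and C2 carries O4 alone. Both ring carbons are stereocentres as drawn. O4 passes from one molecule to the other: O4-O9 breaks, and O4-H4 breaks as well. H4 stays with the acid fragment, where the new bond H4-O5 forms. C6-O5 drops to a single bond, and O9-C6 rises to a double bond. O9 is now the carbonyl oxygen and O5 the hydroxyl oxygen of the second product, the carboxylic acid `N#Cc1cccc(C(=O)O)c1`, meta-cyanobenzoic acid.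

The level is B3LYP-D3(BJ)/def2-SVP in the gas phase, for geometries and harmonic frequencies too; throughout this class two molecules become two others; the two reaction energies told here are taken between the separate, relaxed molecules of the two sides, as the product side's energy less the reactant side's. The electronic reaction energy of this step, -52.6 kcal/mol, becomes -51.1 kcal/mol with zero-point energy: the correction amounts to +1.5 kcal/mol. Zero-point energy is what vibrations hold even at absolute zero: the correction is the product side's zero-point energy less the reactant side's. Taking every class together, over 2,071 computed steps in which two molecules become two others, none larger than 23 non-hydrogen atoms, around a median of +1.2 kcal/mol, four in five of the corrections lie from -0.2 kcal/mol to +1.8 kcal/mol; for a step whose class is not counted, that gives: electronic reaction energy plus 1.2 kcal/mol, margin 1.4 kcal/mol. A step run backwards has the opposite correction, though, so that estimate holds only for steps like those counted. In this one class 503 steps are counted: median correction +1.4 kcal/mol, four fifths of them between +1.0 kcal/mol and +1.7 kcal/mol; this step's own correction lies inside that range. The finer rule puts the reaction energy with zero-point energy of a further step of the class at its electronic reaction energy plus 1.4 kcal/mol, margin 0.4 kcal/mol, as far as that range reaches from the median; a margin here is on the correction alone, not on the reaction energy's own accuracy. For this step the count of molecules alone leads to -51.4 kcal/mol, the calculation to -51.1 kcal/mol: a gap of 0.3 kcal/mol, inside the count's margin of 1.4 kcal/mol. The class's rule on this step: -52.6 kcal/mol plus 1.4 kcal/mol gives -51.2 kcal/mol, 0.1 kcal/mol from the computed -51.1 kcal/mol, inside the class's margin of 0.4 kcal/mol; here the class's rule comes nearer.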